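The reaction as drawn shows which groups sit on the reacting atoms and next to them: `CCC(=O)[C:5]1=[CH:7][C@@H:1](c2ccccc2)[N:4]=[N:2][CH2:8]1>>CCC(=O)[C:5](/[CH:7]=[CH:1]/c1ccccc1)=[CH2:8].[N:4]#[N:2]`. As drawn, from left to right, this step is a retro-Diels-Alder loss of dinitrogen from a 3,6-dihydropyridazine to a diene.

C1 bears the phenyl group and one hydrogen, and as drawn it is a stereocentre. It is bonded to N4 on one side and to C7 on the other. C8, at the far end of the azo unit, is a methylene carbon with two hydrogens and no substituent, and it links N2 to C5. The two nitrogens, N2 and N4, are joined by a double bond and bear no group. Between the carbon ends of the ring lies the ring's carbon-carbon double bond, C5-C7. C7 bears one hydrogen. C5 bears the propanoyl group, attached through its carbonyl carbon, so the ketone stands directly on the ring alkene. The six-membered ring of the reactant thus runs C1, N4, N2, C8, C5, C7.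

Two bonds break, C1-N4 and C8-N2, and these are the two links between the nitrogens and the carbon framework. No bond forms between atoms that were unbonded in the reactant. C1-C7 rises to a double bond, and C5-C8 rises to a double bond. C7-C5 drops to a single bond, and N2-N4 rises to a triple bond. The ring is gone: dinitrogen leaves, and the open-chain diene has a methylene end at C8, the propanoyl group still on C5, and the phenyl group trans to C5 across the new double bond at C1, which is no longer a stereocentre.

Gas phase, electronic energies, barriers from the reactant at its lowest located minimum; the geometries come from B3LYP-D3(BJ)/def2-SVP. 5.2 kcal/mol at B3LYP-D3(BJ)/def2-SVP, 3.9 kcal/mol at B3LYP-D3(BJ)/def2-TZVP: this step's barrier moves by -1.3 kcal/mol between the two. Eight of ten of the 326 steps of its class computed alike show a move between -2.0 kcal/mol and -1.2 kcal/mol, with a median of -1.7 kcal/mol: this step lies inside that span. A next step of this class computed alike: its barrier at B3LYP-D3(BJ)/def2-SVP plus the class's median, give or take 0.5 kcal/mol, is what to expect at B3LYP-D3(BJ)/def2-TZVP: it held in eight of ten or more of these steps. Tried on this step: 3.5 kcal/mol expected, 3.9 kcal/mol found at B3LYP-D3(BJ)/def2-TZVP: off by 0.4 kcal/mol, inside the allowance.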